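Look at the ring of six atoms in which the bonds change, in this step: `CO[c:6]1[cH:7][cH:3]o[cH:1]1.CCOC[CH:2]=[O:5]>>CCOC[C@@H:2]1[C@@H:1]2O[C@@H:3]([CH:7]=[C:6]2OC)[O:5]1`. Four of the six, C1, C6, C7 and C3, belong to the five-membered ring of `CO[c:6]1[cH:7][cH:3]o[cH:1]1`; the other two, C2 and O5, are the carbonyl group of `CCOC[CH:2]=[O:5]`. What has to happen? Two bonds form: C1-C2 and C3-O5. C1-C6 drops to a single bond, C7-C3 drops to a single bond and C2-O5 drops to a single bond, and C6-C7 rises to a double bond. The step drawn here, read from left to right, is a hetero-Diels-Alder reaction of a diene with a heterodienophile. The transition state is exo.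

How high is the barrier? And how many numbers can that one saddle point carry? Before any number, fix the terms: the level is ωB97M-V/def2-TZVP//B3LYP-D3(BJ)/def2-SVP in the gas phase, the energies are given in electronic energy and a barrier is counted from the separated molecules, unless something else is named. On those terms the step has a barrier that comes to 18.1 kcal/mol above the separated molecules, in electronic energy at ωB97M-V/def2-TZVP//B3LYP-D3(BJ)/def2-SVP in the gas phase.

What do you get when you change the kind of energy? Bring in the zero-point term and you arrive at a barrier that comes to 20.7 kcal/mol above the separated molecules, in electronic energy with zero-point energy at ωB97M-V/def2-TZVP//B3LYP-D3(BJ)/def2-SVP in the gas phase. Enthalpy brings a barrier that comes to 19.6 kcal/mol above the separated molecules, in enthalpy at ωB97M-V/def2-TZVP//B3LYP-D3(BJ)/def2-SVP in the gas phase. Free energy is the next kind, and here the step has a barrier that comes to 34.4 kcal/mol above the separated molecules, in free energy (harmonic, 1 atm) at ωB97M-V/def2-TZVP//B3LYP-D3(BJ)/def2-SVP in the gas phase. What about the low modes? Their treatment gives a barrier that comes to 34.9 kcal/mol above the separated molecules, in free energy (low modes after Grimme, 1 atm) at ωB97M-V/def2-TZVP//B3LYP-D3(BJ)/def2-SVP in the gas phase. The standard state of a free energy for dissolved molecules is the fixed concentration at which each of them is taken to be present. With that reference you have a barrier that comes to 32.5 kcal/mol above the separated molecules, in free energy (harmonic, 1 M) at ωB97M-V/def2-TZVP//B3LYP-D3(BJ)/def2-SVP in the gas phase. The final free energy is a barrier that comes to 33.0 kcal/mol above the separated molecules, in free energy (low modes after Grimme, 1 M) at ωB97M-V/def2-TZVP//B3LYP-D3(BJ)/def2-SVP in the gas phase.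

Now hold the structures still and change the level. Level after level on the same structures (the saddle point and the minima on both sides, from B3LYP-D3(BJ)/def2-SVP), the barrier in electronic energy above the separated molecules in the gas phase reads 15.7 kcal/mol at B3LYP-D3(BJ)/def2-SVP, 18.8 kcal/mol at ωB97X-D/6-311+G(d,p), 16.9 kcal/mol at ωB97X-D/def2-SVP, 20.6 kcal/mol at ωB97X-D/def2-TZVP and 18.1 kcal/mol at ωB97M-V/def2-TZVP. What does each of these do against the geometry's own level? In the first comparison, with B3LYP-D3(BJ)/def2-SVP as the reference, ωB97X-D/def2-SVP//B3LYP-D3(BJ)/def2-SVP gives a barrier, counted from the separated molecules, that is 1.2 kcal/mol higher, in electronic energy in the gas phase. In the second, with B3LYP-D3(BJ)/def2-SVP as the reference, ωB97X-D/6-311+G(d,p)//B3LYP-D3(BJ)/def2-SVP gives a barrier, counted from the separated molecules, that is 3.1 kcal/mol higher, in electronic energy in the gas phase. In the third, with B3LYP-D3(BJ)/def2-SVP as the reference, ωB97X-D/def2-TZVP//B3LYP-D3(BJ)/def2-SVP gives a barrier, counted from the separated molecules, that is 4.9 kcal/mol higher, in electronic energy in the gas phase.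

Finally, the medium: does a continuum around the molecules move the number? In the first case, the barrier, counted from the separated molecules, moves by 0.3 kcal/mol on the way from the gas phase into a conductor-like polarizable continuum model of acetonitrile, at B3LYP-D3(BJ)/def2-SVP, in electronic energy: the two values count as about the same. In the second, the barrier, counted from the separated molecules, moves by 0.4 kcal/mol on the way from the gas phase into the SMD (solvation model based on density) continuum model of acetonitrile, at B3LYP-D3(BJ)/def2-SVP, in electronic energy: the two values count as about the same. In the third, the barrier, counted from the separated molecules, moves by 0.2 kcal/mol on the way from the gas phase into a conductor-like polarizable continuum model of toluene, at B3LYP-D3(BJ)/def2-SVP, in electronic energy: the two values count as about the same. In the fourth, the barrier, counted from the separated molecules, moves by 0.1 kcal/mol on the way from the gas phase into the SMD (solvation model based on density) continuum model of toluene, at B3LYP-D3(BJ)/def2-SVP, in electronic energy: the two values count as about the same.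

Where does the step lead? The step has a reaction energy of 8.3 kcal/mol between the minima at the two ends of the path, in electronic energy at B3LYP-D3(BJ)/def2-SVP in the gas phase. It also shows a reaction energy of 2.1 kcal/mol between the minima at the two ends of the path, in electronic energy at ωB97M-V/def2-TZVP//B3LYP-D3(BJ)/def2-SVP in the gas phase.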